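Which bonds change, and between which labelled atoms, in the reaction `O=[N+]([O-])c1ccc(-c2cc[c:3]([N+:1]#[C-:9])cc2)cc1>>O=[N+]([O-])c1ccc(-c2cc[c:3]([C:9]#[N:1])cc2)cc1`? On the left, C3 is a ring carbon that bears the isocyano group through N1: N1 carries the formal positive charge, is bonded to C3 and is joined by a triple bond to C9, and C9 is the terminal carbon, with the formal negative charge and no further substituent. As drawn, from left to right, this step is a rearrangement of an isocyanide to a nitrile. The reactant is a biphenyl: two six-membered benzene rings joined by a single carbon-carbon bond. C3 stands para to that link between the rings, and each of its two ring neighbours is a carbon bearing one hydrogen. The second ring carries a nitro group, also para to the link: a nitrogen of formal positive charge bonded to two oxygens, one through a double bond and the other through a single bond, with a formal negative charge on that oxygen. The nitro group, both rings and the link between them are drawn identically on the two sides of the arrow, and none of their atoms apart from C3 bears a label. Reactant and product are isomers. One bond breaks and one forms. C3-N1 breaks. C3 and C9 share N1 as a common neighbour in the reactant and have no bond between them. The new bond in the product is C3-C9: C3 now bears the carbon of a cyano group, N1 is the terminal atom of that group, and the group carries no formal charges.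

Both barriers count from the reactant at its lowest located minimum, at B3LYP-D3(BJ)/def2-SVP in the gas phase, with geometries and harmonic frequencies of that level; in this class one molecule passes through the saddle point. Added here is the change in zero-point energy, the energy that a molecule's vibrations keep even at absolute zero. This reaction's barrier: 42.1 kcal/mol in electronic energy, 40.5 kcal/mol with zero-point energy; the correction is -1.6 kcal/mol. In the 192 reactions counted for this class the median correction is -1.6 kcal/mol, four in five from -1.8 kcal/mol to -1.6 kcal/mol. Taking 1.6 kcal/mol off the electronic barrier of each of these reactions gave the one with zero-point energy to within 0.2 kcal/mol in at least four cases in five: the margin to keep. 42.1 kcal/mol less 1.6 kcal/mol leaves 40.5 kcal/mol; computed: 40.5 kcal/mol; the gap, 0.0 kcal/mol, lies inside the margin.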